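`CCC(=O)[C:1]1=[CH:8][C@@H:2](c2ccccc2)[N:5]=[N:4][CH2:7]1>>CCC(=O)[C:1](/[CH:8]=[CH:2]/c1ccccc1)=[CH2:7].[N:5]#[N:4]`

`COC(=O)O[C:1]1=[CH:8][C@H:2](c2ccccc2)[N:5]=[N:4][CH2:7]1>>COC(=O)O[C:1](/[CH:8]=[CH:2]/c1ccccc1)=[CH2:7].[N:5]#[N:4]`

One class holds both reactions shown: taken from left to right as drawn, either one is a retro-Diels-Alder loss of dinitrogen from a 3,6-dihydropyridazine to a diene.

Apart from the configuration drawn at C2, which is arbitrary and does not affect the energies, the two structures differ at C1 alone: the propanoyl member carries a propanoyl group there, and the methoxycarbonyloxy member carries a methoxycarbonyloxy group. For a synthetic chemist, the drawing is easy to read. Each left-hand side is one molecule, a six-membered ring. Going round it from the varied carbon, the atoms are C1, C8, C2, N5, N4 and C7, with C1 double-bonded to C8, N4 double-bonded to N5, a phenyl group on C2, and C7 as a ring methylene. Each right-hand side is two molecules: an open-chain diene and dinitrogen.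

The bond changes are the same in both members. Two bonds break: C2-N5 and C7-N4. The ring is gone on the right, and N4 and N5 are bonded to each other alone. N4-N5 rises to a triple bond. C1-C7 rises to a double bond, C2-C8 rises to a double bond, and C8-C1 drops to a single bond. The diene chain reads C7, C1, C8, C2, with the phenyl group at the C2 end.

The changed group sits directly on C1, an atom whose bonds change, on both sides of the reaction. The propanoyl group is attached through its carbonyl carbon, the methoxycarbonyloxy group through an oxygen. On the right, C1 is an inner carbon of the diene. Its neighbour C7 is the carbon end of the broken C7-N4 bond.

Neither the level nor the medium changes: each number is a reaction energy at B3LYP-D3(BJ)/def2-SVP in the gas phase; reactants and products keep the structures optimised at B3LYP-D3(BJ)/def2-SVP, where their harmonic frequencies are computed as well; one definition serves both members: right-hand side less left-hand side, taken between the separate, relaxed molecules of the two sides; which member has the lower, that is the more negative, reaction energy is said only for differences above 1.0 kcal/mol; the zero-point-corrected energy of a molecule is its electronic energy together with what its harmonic vibrations hold at absolute zero.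

The propanoyl member's reaction energy in electronic energy amounts to -33.5 kcal/mol, the methoxycarbonyloxy member's to -36.3 kcal/mol: a difference of 2.8 kcal/mol, and the methoxycarbonyloxy member lies lower.

Taken in the zero-point-corrected energy, the reaction energy is -37.5 kcal/mol in the propanoyl member's case and -40.2 kcal/mol in the methoxycarbonyloxy member's; the methoxycarbonyloxy member's reaction energy is the lower of the two, by 2.7 kcal/mol.

The difference, the methoxycarbonyloxy member's reaction energy less the propanoyl member's, is itself a reaction energy: that of a formal exchange, the methoxycarbonyloxy member's reaction run forwards and the propanoyl member's run backwards.

From electronic energy to the zero-point-corrected energy, -4.0 kcal/mol is the shift of the propanoyl member's reaction energy and -3.9 kcal/mol that of the methoxycarbonyloxy member's: the difference goes from -2.8 kcal/mol to -2.7 kcal/mol, a change of 0.1 kcal/mol.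

For this class the count runs over 315 pairs, which draw on 253 reactions: 0.2 kcal/mol is the median size of a difference's change, 4.0 kcal/mol that of a reaction energy's shift; in eight pairs out of ten the change is 0.4 kcal/mol or less; of 240 pairs with a lower member in electronic energy, that member is still the lower in the zero-point-corrected energy in 230, the other one in none, and the call is too close in 10; this pair was itself counted.

Looking ahead to the next pair of this class, no correction is applied: the difference in electronic energy is taken over in the zero-point-corrected energy, and eight times out of ten that misses by 0.4 kcal/mol or less; of the 240 ranked pairs the ranking survives in 230; one reaction energy alone shifts by 4.0 kcal/mol in the median, at least double the 0.2 kcal/mol of a difference; the counts compare one setting with the other and give no verdict on the harmonic treatment.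

For this pair the rule is off by 0.1 kcal/mol, a miss within the 0.4 kcal/mol that covers eight pairs in ten; the ranking is the same both times: the methoxycarbonyloxy member lies lower in electronic energy and in the zero-point-corrected energy.

How often such an estimate holds was counted on some computed cases of the class; for further cases it may hold less often.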